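`C[N+:6]([B-:5](F)(F)[CH2:3][C:7](c1ccoc1)=[CH2:1])=[CH2:9]>>C[N:6]([B:5](F)F)[CH2:9][CH2:1][C:7](c1ccoc1)=[CH2:3]`

`C[N+:6]([B-:5](F)(F)[CH2:3][C:7](c1cccc(C#N)c1)=[CH2:1])=[CH2:9]>>C[N:6]([B:5](F)F)[CH2:9][CH2:1][C:7](c1cccc(C#N)c1)=[CH2:3]`

As drawn, from left to right, either reaction is a transfer of the allyl group from boron to the imine carbon within the adduct of an allylborane with an imine, over a ring of six, giving an aminoborane.

The single change between the two structures lies on C7: the 3-furyl member carries there a furan ring, bonded through a ring carbon that has no bond to the oxygen, and the 3-cyanophenyl member carries a benzene ring with a cyano group meta to C7. The rest of the two reactants is drawn alike. In each, B5 bears two fluorines and is bonded to N6, with a formal negative charge on B5 and a formal positive charge on N6. N6 also bears a methyl group and is doubly bonded to the methylene carbon C9. The allyl chain starts at the methylene carbon C3, which is bonded to B5 and to C7, and C7 is doubly bonded to the terminal methylene carbon C1.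

The same bonds change in both members. The C1-C9 bond forms and the C3-B5 bond breaks. C7-C3 rises to a double bond, while C1-C7 and N6-C9 each drop to a single bond. The reacting atoms C1, C9, N6, B5, C3 and C7 form a ring of six.

The varied group is attached to C7, one of these six atoms. C7 itself makes no new bond and has none broken; it stands next to C1, where the new bond forms, and next to C3, where the bond to boron breaks.

Each product is a neutral aminoborane. N6 bears the methyl group, B5 with its two fluorines, and C9. C9 is bonded to C1, C1 to C7, and C7 is doubly bonded to C3, now a terminal methylene carbon, and still carries the member's varied group.

The barriers are given at B3LYP-D3(BJ)/def2-SVP, in the gas phase, all of them; no structure is optimised anew for the other kind of energy: geometries and harmonic frequencies are those of B3LYP-D3(BJ)/def2-SVP; at 1.0 kcal/mol or less a gap counts as too close to call; either member's barrier starts from the reactant at its lowest located minimum; the free energies are for 298.15 K, each molecule taken as an ideal gas at 1 atm.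

In electronic energy one finds a barrier of 3.6 kcal/mol for the 3-furyl member and of 4.7 kcal/mol for the 3-cyanophenyl member; between the two lies a gap of 1.1 kcal/mol, the 3-furyl member being the lower.

For the 3-furyl member the barrier in free energy is 5.2 kcal/mol, for the 3-cyanophenyl member it is 6.4 kcal/mol; the gap is 1.2 kcal/mol, and the lower barrier is the 3-furyl member's.

From electronic energy to free energy the 3-furyl member's barrier moves by +1.6 kcal/mol and the 3-cyanophenyl member's by +1.7 kcal/mol; the gap between the two, counted as the 3-cyanophenyl member's barrier less the 3-furyl member's, changes from +1.1 kcal/mol to +1.2 kcal/mol, by 0.1 kcal/mol.

Taking the counted pairs of the class together, 182 pairs of 134 reactions, 1.6 kcal/mol is the median size of a barrier's move and 0.3 kcal/mol that of a gap's; eight of ten gaps move by 0.6 kcal/mol or less; taken over the 117 pairs whose gap is called in electronic energy: the same order in free energy in 106, the other order in none, too close to call in 11; the class's count takes in this pair too.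

When a further pair of the class is taken up, the gap in free energy is estimated as the gap in electronic energy, plus or minus 0.6 kcal/mol in eight cases of ten; against a gap's 0.3 kcal/mol, a barrier's own median move is 1.6 kcal/mol: twice as much or more; none of these numbers says how accurate the harmonic treatment is.

Here the gap moves by 0.1 kcal/mol, which is within the allowance of 0.6 kcal/mol; the order of the two holds, with the 3-furyl member the lower in electronic energy as in free energy.

How often such an estimate holds was counted on some computed cases of the class; for further cases it may hold less often.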